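What stays the same comes first. Both reactions start from a four-membered ring with a carbonyl group, a ring double bond and a methyl group on that double bond. Here is the tert-butyl member, with labels on the reacting atoms: `CC(C)(C)[C@H:6]1[C:5](C)=[CH:8][C:1]1=O>>CC(C)(C)/[CH:6]=[C:5](\C)[CH:8]=[C:1]=O`. And here is the 2-furyl member: `C[C:5]1=[CH:8][C:1](=O)[C@H:6]1c1ccco1>>C/[C:5]([CH:8]=[C:1]=O)=[CH:6]\c1ccco1`.

I read the atoms off. C1 is the carbonyl carbon. C5 carries the methyl group, and C8 is its partner in the ring double bond. C6 links C5 and C1. The drawing tells me what has to happen. C1-C6 breaks. C1-C8 rises to a double bond. C5-C6 rises to a double bond. C8-C5 drops to a single bond. The ring is gone, and an open chain remains.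

Now the one change. The group on C6 is tert-butyl in one member and 2-furyl in the other. C6 loses a bond in this step. The change therefore sits directly on a reacting atom, at one end of the breaking bond.

That gives me my questions. How high is the barrier in each member? What charge sits on C6 at the transition state? Does C1, at the other end of the breaking bond, register the swap? Where does each path end?

I take the barrier now, and I fix my terms for it. Unless the sentence names something else, read every energy as electronic energy at ωB97M-V/def2-TZVP on geometries from B3LYP-D3(BJ)/def2-SVP in the gas phase and every barrier as measured from the minimum at the reactant end of the path. Next, the swap itself. Going from the 2-furyl member to the tert-butyl member raises the barrier in electronic energy above the minimum at the reactant end of the path at ωB97M-V/def2-TZVP//B3LYP-D3(BJ)/def2-SVP in the gas phase by 6.2 kcal/mol, from 24.1 kcal/mol to 30.3 kcal/mol.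

I turn to the two transition states. Charges are IAO charges and bond orders are Wiberg bond orders in the IAO basis, at B3LYP-D3(BJ)/def2-SVP. The transition state is central in both members.

I start at C6, the atom that bears the group. The charge on C6 at the transition state of the tert-butyl member, -0.22 e, is more positive than that at the transition state of the 2-furyl member, -0.25 e.

Then I cross the breaking bond to C1. The charge on C1 at the transition state of the 2-furyl member, 0.39 e, and that at the transition state of the tert-butyl member, 0.38 e, are about the same.

Now the end of the path. I set each open chain against its ring. The reaction energy in electronic energy between the minima at the two ends of the path at ωB97M-V/def2-TZVP//B3LYP-D3(BJ)/def2-SVP in the gas phase for the tert-butyl member, 6.9 kcal/mol, is higher than that for the 2-furyl member, 0.2 kcal/mol.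

One more pair of barriers remains for me to set down. The tert-butyl member has a barrier for the tert-butyl member of 27.7 kcal/mol in electronic energy above the minimum at the reactant end of the path at B3LYP-D3(BJ)/def2-SVP in the gas phase. The 2-furyl member has a barrier for the 2-furyl member of 19.1 kcal/mol in electronic energy above the minimum at the reactant end of the path at B3LYP-D3(BJ)/def2-SVP in the gas phase.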